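Notes on two reactions, the 4-(methoxycarbonyl)phenyl member first, the dimethoxymethyl member second: `COC(=O)c1ccc([CH2:6][CH2:5][O:1][CH:9]=[O:3])cc1>>COC(=O)c1ccc([CH:6]=[CH2:5])cc1.[O:1]=[CH:9][OH:3]` and `COC(OC)[CH2:6][CH2:5][O:1][CH:9]=[O:3]>>COC(OC)[CH:6]=[CH2:5].[O:1]=[CH:9][OH:3]`.

The two reactions shown share their class: either one, taken from left to right as drawn, is an ester pyrolysis (syn elimination of an acid from a carboxylic or carbonic ester).

Same in both: the left-hand side is a single molecule, a formate ester, with the chain C6-C5 joined through O1 to the formyl carbon C9, and O3 is the carbonyl oxygen on C9. The right-hand side is two molecules: an alkene containing C6 and C5, and formic acid made up of O1, C9, O3 and H6. The labels are the same for both members, so one reading of the bonds covers both. H6-O3 forms. H6-C6 breaks, and C5-O1 breaks. C6-C5 rises to a double bond. In the formyl part, O1-C9 rises to a double bond and C9-O3 drops to a single bond, so O1 is the carbonyl oxygen of the acid and O3 its hydroxyl oxygen.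

The one group that changes is the one on C6. In the 4-(methoxycarbonyl)phenyl member it is a benzene ring bonded to C6 through a ring carbon, with a methoxycarbonyl group on the ring carbon para to that one. In the dimethoxymethyl member it is a single carbon bonded to C6, bearing two methoxy groups and a hydrogen. On both sides of each reaction the group sits directly on C6, an atom whose bonds change: on the left C6 holds H6, on the right it is an alkene carbon. The methoxycarbonyl group stands further off, across the ring from C6.

A reaction energy is, for both members, the difference between the separate, relaxed molecules of the two sides, left-hand side subtracted from right-hand side; structures are not part of the comparison: reactants and products are the gas-phase ones in both media; which member has the lower, that is the more negative, reaction energy is said only for differences above 1.0 kcal/mol; only the medium changes; the reaction energies stay electronic and at B3LYP-D3(BJ)/def2-SVP.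

The 4-(methoxycarbonyl)phenyl member's reaction energy in the gas phase amounts to 17.5 kcal/mol, the dimethoxymethyl member's to 21.9 kcal/mol, so that the 4-(methoxycarbonyl)phenyl member lies 4.4 kcal/mol lower.

For the reaction energy in a conductor-like polarizable continuum model of toluene the calculation returns 16.0 kcal/mol for the 4-(methoxycarbonyl)phenyl member and 20.0 kcal/mol for the dimethoxymethyl member: a difference of 4.0 kcal/mol, and the 4-(methoxycarbonyl)phenyl member lies lower.

The dimethoxymethyl member's reaction energy less the 4-(methoxycarbonyl)phenyl member's equals the energy of an exchange on paper, in which the dimethoxymethyl member's reaction runs forwards and the 4-(methoxycarbonyl)phenyl member's backwards.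

The step from the gas phase to the conductor-like model of toluene changes the reaction energy of the 4-(methoxycarbonyl)phenyl member by -1.5 kcal/mol and that of the dimethoxymethyl member by -1.9 kcal/mol; with its sign, the difference is +4.4 kcal/mol before and +4.0 kcal/mol after the change, 0.4 kcal/mol apart.

For this class the count runs over 204 pairs, which draw on 220 reactions: a reaction energy shifts by 1.7 kcal/mol in the median, a difference by 0.2 kcal/mol (sizes only); eight in ten differences change by 0.4 kcal/mol at most; a lower member can be named in the gas phase in 128 pairs: in the conductor-like model of toluene the same member is lower in 124, the other in none, and the call is too close in 4; this pair is one of the pairs counted for the class.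

If a further pair from the class is to be judged, the difference in the gas phase is kept as the estimate in the conductor-like model of toluene, with 0.4 kcal/mol either way covering eight cases out of ten; the ranking is kept in 124 of 128 ranked pairs; single reaction energies are shifted at least twice as much, 1.7 kcal/mol against 0.2 kcal/mol in the median; the accuracy of the continuum model is not what these counts test.

In this pair the difference changes by 0.4 kcal/mol, within the rule's 0.4 kcal/mol; the ranking is the same both times: the 4-(methoxycarbonyl)phenyl member lies lower in the gas phase and in the conductor-like model of toluene.

How often such an estimate holds was counted on some computed cases of the class; for further cases it may hold less often.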